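What lay before the forecaster in this case was the reaction `C[B:3](C)[CH2:6][C:9](C1CC1)=[O:4]>>C[B:3](C)[O:4][C:9](C1CC1)=[CH2:6]`, together with the bonds that change, the level, the medium and the question asked. No number of the calculation was in its hands, and so every statement about energy and geometry at the outset was an estimate made from the drawing.

The step drawn here, read from left to right, is a 1,3-shift of boron from carbon to oxygen in an alpha-boryl ketone.

The drawing can be read as follows. In the reactant B3 carries two methyl groups and is bonded to the methylene carbon C6. C6 is joined to the carbonyl carbon C9, and C9 also carries a cyclopropyl ring of three carbons, which stands unchanged on both sides of the arrow. In the product B3 is bonded to O4, C6 is a terminal methylene end, and O4 links boron to C9. B3-O4 forms and B3-C6 breaks. C6-C9 rises to a double bond, and C9-O4 drops to a single bond.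

The forecaster reasoned that the new boron-oxygen bond would be strong, with lone-pair donation from oxygen into the empty p orbital on boron. It judged the boron-carbon bond that breaks to be an ordinary sigma bond, and it concluded that the step should be comfortably exothermic. The forecaster argued that the empty orbital on boron should make the shift easy, and that the carbonyl oxygen could coordinate to it before the carbon-boron bond had broken appreciably. It expected the two methyl groups to quench that orbital only mildly. It expected the cyclopropyl group on C9 to lower the barrier slightly. From the same driving force the forecaster inferred an early transition state. There the boron-carbon bond would be moderately stretched, and the boron-oxygen bond would be still long compared with its final value.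

Energies come next. Energies are given in electronic energy at ωB97M-V/def2-TZVP//B3LYP-D3(BJ)/def2-SVP in the gas phase, unless something else is named, and a barrier is counted from the reactant at its lowest located minimum. For the step as a whole the calculation gives a reaction energy in electronic energy between the separate, relaxed molecules of the two sides at ωB97M-V/def2-TZVP//B3LYP-D3(BJ)/def2-SVP in the gas phase that comes to -15.3 kcal/mol. The transition state between the two ends has a single imaginary frequency of 408i cm-1. The climb to it is a barrier in electronic energy above the reactant at its lowest located minimum at ωB97M-V/def2-TZVP//B3LYP-D3(BJ)/def2-SVP in the gas phase that comes to 9.4 kcal/mol. The blind forecast of 13.0 kcal/mol for the barrier in electronic energy above the reactant at its lowest located minimum at ωB97M-V/def2-TZVP//B3LYP-D3(BJ)/def2-SVP in the gas phase came out 3.6 kcal/mol too high.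

The geometry of that structure can now be taken one bond at a time, beginning with the new bond on oxygen. For this bond the optimised structures have B3-O4 at 1.37 Å at the product end of the path and B3-O4 at 1.55 Å at the transition state. The forecast of 1.98 Å for B3-O4 came out 0.43 Å too long.

The bond that breaks is the other half of the exchange. It starts from B3-C6 at 1.60 Å at the reactant end of the path and stands at B3-C6 at 1.94 Å at the transition state. The forecast of 1.88 Å for B3-C6 came out 0.06 Å too short, which counts as a hit.

Bond orders and charges are a second way of describing the same structure. The bond orders are of Wiberg's kind, in the IAO basis and the charges are IAO charges, at B3LYP-D3(BJ)/def2-SVP. For the two bonds to boron the computed structure has a bond order of 0.74 for B3-O4 at the transition state and a bond order of 0.51 for B3-C6. Between C6 and O4 the framework shows a bond order of 1.34 for C6-C9 and a bond order of 1.29 for C9-O4.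

The charges are best read atom by atom, each reactant value beside its partner. Boron carries 0.37 e on B3 at the reactant end of the path and 0.34 e on B3 at the transition state. The carbon that gives up boron carries -0.43 e on C6 at the reactant end of the path and -0.45 e on C6 at the transition state. The oxygen that receives it carries -0.42 e on O4 at the reactant end of the path and -0.37 e on O4 at the transition state.

What remains is the position of the transition state along the path. B3-O4 has covered 59% of the way to its product bond order, and B3-C6 has covered 47% of the way to its product bond order. The two forming and breaking bonds have made 53% of their change in bond order on average. The blind forecast that the transition state would be early does not hold: this is a central transition state.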